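`C[C:5](C)([C:9]#N)[CH:3](O)[OH:6]`

Which groups stand on the reacting atoms? C5 carries two methyl groups and, through C9, the cyano group; C3, bonded to C5, carries one hydrogen and two hydroxyl groups, one of them through O6. The step as drawn is `C[C:5](C)([C:9]#N)[CH:3](O)[OH:6]>>C[C:5](C)=[CH:3]O.N#[C:9][OH:6]`. In this step, as in every member of its class, a carbon-oxygen bond forms, a carbon-carbon bond breaks, a carbon-oxygen bond breaks and a carbon-carbon single bond becomes a double bond; the members are steps that start from one molecule, all from two public data sets and recomputed here. Of a structure only the changing bonds, and which of them have an atom in common, decide on membership; 10 non-hydrogen atoms is the largest member's size.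

What is the starting molecule? The single reactant `C[C:5](C)([C:9]#N)[CH:3](O)[OH:6]` is a geminal diol, with both hydroxyl groups on the one carbon C3. Its neighbour C5 is a quaternary carbon: all four of its bonds go to carbon, and none goes to hydrogen.

Which bonds change, and between which atoms? C3-O6 breaks, and O6 keeps its hydrogen. C5-C9 breaks, which parts the cyano group from C5. O6-C9 is the new bond, and it joins that hydroxyl group to the cyano carbon. C5-C3 rises to a double bond. At the saddle point the reacting atoms C3, C5, C9 and O6 form a ring of four atoms.

What is new in the products? One molecule has become two. In the enol `C[C:5](C)=[CH:3]O`, the new double bond joins C5 to C3, and C3 now bears one hydrogen and one hydroxyl group. In cyanic acid, `N#[C:9][OH:6]`, C9 now bears the hydroxyl group of O6 beside its triple bond to nitrogen.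

In this class one molecule passes through the saddle point; its barriers here are measured from the minimum at the reactant end of the path, at B3LYP-D3(BJ)/def2-SVP, on that level's own geometries and harmonic frequencies, the gas ideal at 1 atm, 298.15 K. A free energy of activation holds more than the electronic barrier: the changes in zero-point energy and thermal enthalpy, and the entropy change times minus the temperature. -2.1 kcal/mol: that is the correction of this step, whose barrier is 73.6 kcal/mol in electronic energy and 71.5 kcal/mol in free energy. The class is counted over 325 steps: their median correction is -2.8 kcal/mol, and four in five of them fall between -4.6 kcal/mol and -1.5 kcal/mol; the step told here lies inside that range. An estimate for a further step of the class: its electronic barrier with 2.8 kcal/mol taken off, give or take 1.8 kcal/mol; at least four counted steps in five bear that out. For this step the median correction gives 70.8 kcal/mol, the computed barrier 71.5 kcal/mol: a gap of 0.7 kcal/mol, inside the margin.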